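`[BH3-:8][NH3+:6].COC(=O)C[N:1]=[C:5](C)C>>[BH2:8][NH2:6].COC(=O)C[NH:1][CH:5](C)C`

`[BH3-:8][NH3+:6].CC[N:1]=[C:5](C)C>>[BH2:8][NH2:6].CC[NH:1][CH:5](C)C`

The two reactions shown share their class: either one, taken from left to right as drawn, is a transfer of two hydrogens from an amine borane to an imine.

Common to both reactions is the amine borane `[BH3-:8][NH3+:6]` on the left-hand side, and beside it an imine in which C5 carries two methyl groups and is double-bonded to N1. For the (methoxycarbonyl)methyl member that imine is `COC(=O)C[N:1]=[C:5](C)C`, for the ethyl member `CC[N:1]=[C:5](C)C`. The right-hand side of each reaction holds the aminoborane `[BH2:8][NH2:6]` and a secondary amine: `COC(=O)C[NH:1][CH:5](C)C` in the (methoxycarbonyl)methyl member, `CC[NH:1][CH:5](C)C` in the ethyl member. In both reactions the right-hand side has two new bonds, H6-N1 and H8-C5, while H6-N6 and B8-H8 are lost, and C5-N1 drops to a single bond. The one group changed from one member to the other is the substituent on N1, a (methoxycarbonyl)methyl group in the first reaction and an ethyl group in the second. On each side of each reaction this group sits directly on N1, an atom whose bonds change. Its methylene carbon is the atom next to N1; the ester group of the (methoxycarbonyl)methyl member and the terminal methyl group of the ethyl member stand one carbon further off, and none of the bonds that change lies within the group.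

A reaction energy is, for both members, the difference between the separate, relaxed molecules of the two sides, left-hand side subtracted from right-hand side; the same structures, those optimised at B3LYP-D3(BJ)/def2-SVP, are used at both levels; two reaction energies within 1.0 kcal/mol of each other are too close to call; otherwise the more negative one is named as the lower; gas phase and electronic energy are common to the four reaction energies.

The (methoxycarbonyl)methyl member's reaction energy at B3LYP/def2-SVP amounts to -27.8 kcal/mol, the ethyl member's to -25.9 kcal/mol; the difference comes to 1.9 kcal/mol, and the lower value belongs to the (methoxycarbonyl)methyl member.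

At B3LYP-D3(BJ)/def2-SVP the reaction energy of the (methoxycarbonyl)methyl member is -27.9 kcal/mol and that of the ethyl member -26.2 kcal/mol; the two differ by 1.7 kcal/mol, with the (methoxycarbonyl)methyl member the lower.

Run the ethyl member's reaction forwards and the (methoxycarbonyl)methyl member's backwards, on paper: the energy of that exchange is the ethyl member's reaction energy less the (methoxycarbonyl)methyl member's.

Putting B3LYP-D3(BJ)/def2-SVP in place of B3LYP/def2-SVP shifts the (methoxycarbonyl)methyl member's reaction energy by -0.1 kcal/mol and the ethyl member's by -0.3 kcal/mol; the difference between the two changes by 0.2 kcal/mol, from +1.9 kcal/mol to +1.7 kcal/mol.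

Within the class (151 counted pairs from 125 reactions), the median sizes are 0.3 kcal/mol for the shift of a reaction energy and 0.2 kcal/mol for the change of a difference; in eight pairs out of ten the change stays at 0.7 kcal/mol or less; 97 pairs can be ranked at B3LYP/def2-SVP, and at B3LYP-D3(BJ)/def2-SVP the ranking is unchanged in 89, reversed in none and lost, as too close, in 8; that count includes this pair.

On a further pair from this class, the difference at B3LYP/def2-SVP is kept as the estimate at B3LYP-D3(BJ)/def2-SVP, with 0.7 kcal/mol either way covering eight cases out of ten; the lower member stays the lower in 89 of 97 pairs that can be ranked; the 0.2 kcal/mol of a difference compares with 0.3 kcal/mol for a reaction energy on its own: larger, though not double; the 0.7 kcal/mol reflects how the differences scatter, not how accurate either level is.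

This pair's own difference changes by 0.2 kcal/mol between the two settings, within the rule's 0.7 kcal/mol; at B3LYP/def2-SVP as at B3LYP-D3(BJ)/def2-SVP, the lower reaction energy belongs to the (methoxycarbonyl)methyl member.

How often such an estimate holds was counted on some computed cases of the class; for further cases it may hold less often.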